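Here is the reaction, `[CH:8]#[N+:2][CH2-:4].C[C:3]#[C:9]c1ccc(F)cc1>>C[C:3]1=[C:9](c2ccc(F)cc2)[CH2:4][N:2]=[CH:8]1`: the bonds to be made are C8-C3 and C4-C9, and the bond to be cut back is C3-C9, from triple to double. As drawn, from left to right, this step is a 1,3-dipolar cycloaddition of a nitrile ylide to an alkyne.

What are you looking at on the left? The ylide, `[CH:8]#[N+:2][CH2-:4]`, is a chain of three heavy atoms: C8, N2 and C4. C8 bears one hydrogen and is triply bonded to N2. N2 carries the positive formal charge and is joined to C4 by a single line. C4 bears two hydrogens and the negative formal charge. The two ends of that chain, C8 and C4, are the atoms that react.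

The alkyne, `C[C:3]#[C:9]c1ccc(F)cc1`, has C3 and C9 joined by the triple bond. C3 bears a methyl group, and C9 bears a phenyl ring with a fluorine atom para to C9. Neither alkyne carbon bears a hydrogen.

Which end of the ylide meets which alkyne carbon? As drawn, C8, the end with one hydrogen, bonds to C3, the carbon with the methyl group. C4, the methylene end, bonds to C9, the carbon with the aryl ring. Does any bond break outright? None does, and you can count every atom of both molecules in the product.

What do you have on the right? You have a five-membered ring, closed by the two new bonds, and the formal charges are gone. N2 now has a double bond to C8, and C4 is a ring methylene between N2 and C9.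

Geometries from B3LYP-D3(BJ)/def2-SVP; on them electronic energies in the gas phase, barriers from the separated molecules. The barrier of this step: 15.1 kcal/mol at B3LYP/def2-SVP; 8.5 kcal/mol at B3LYP-D3(BJ)/def2-SVP; the move, -6.6 kcal/mol. Over 50 steps of the class, computed alike, that change has a median of -6.4 kcal/mol; its middle eight tenths run from -11.5 kcal/mol to -5.5 kcal/mol: this step lies inside that span. A next step of this class computed alike: its barrier at B3LYP/def2-SVP plus the class's median, give or take 5.1 kcal/mol, is what to expect at B3LYP-D3(BJ)/def2-SVP: it held in eight of ten or more of these steps. On this step itself 15.1 kcal/mol with the median added gives 8.7 kcal/mol, 0.2 kcal/mol from the 8.5 kcal/mol at B3LYP-D3(BJ)/def2-SVP: within that allowance; with nothing added the two barriers lie 6.6 kcal/mol apart; this step is one of the 50 steps counted.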